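What barrier does the step `C1CC1[N+:7](=[CH2:5])[O-:9].C/[CH:8]=[N:4]/C>>C[C@@H:8]1[CH2:5][N:7](C2CC2)[O:9][N:4]1C` have, and where does that barrier stand among the steps of its class? The two bonds to be made are C5-C8 and O9-N4, and the double bonds C5-N7 and C8-N4 each drop to a single bond. As drawn, from left to right, this step is a 1,3-dipolar cycloaddition of a nitrone to an imine. This way round is one of two ways in which these two partners could add; calculation alone does not settle which way such partners take in an experiment. The nitrone `[CH2:5]=[N+:7]([O-:9])C1CC1` carries a cyclopropyl group on N7. This nitrogen bears the formal positive charge and stands between the methylene carbon C5 and O9, the atom with the formal negative charge. The imine `C/[CH:8]=[N:4]/C` has a methyl group and a hydrogen on C8 and a methyl group on N4. The reacting ends pair up as methylene carbon C5 with imine carbon C8, and oxygen O9 with imine nitrogen N4. The product `C[C@@H:8]1[CH2:5][N:7](C2CC2)[O:9][N:4]1C` holds a new saturated ring of five atoms with no formal charges. In it O9 links the two nitrogens, and C8 is a stereocentre. Barriers from the separated molecules, in electronic energy, in the gas phase, on geometries optimised at B3LYP-D3(BJ)/def2-SVP. The barrier of this step: 16.5 kcal/mol at B3LYP-D3(BJ)/def2-SVP; 23.4 kcal/mol at ωB97M-V/def2-TZVP; the move, +6.9 kcal/mol. Computed alike, 65 steps of its class show a median move of +3.3 kcal/mol; eight of ten of those steps lie between +2.1 kcal/mol and +4.5 kcal/mol: this step lies over the upper end of that span. For a next step computed alike expect the barrier at ωB97M-V/def2-TZVP within 1.2 kcal/mol of its barrier at B3LYP-D3(BJ)/def2-SVP plus the class's median: in the class itself that held for eight of ten or more of the steps. With no median added, this step's two barriers, 16.5 kcal/mol and 23.4 kcal/mol, are 6.9 kcal/mol apart; counting the median in, the sum is 19.8 kcal/mol, the distance 3.6 kcal/mol: outside the allowance. This step does not belong to the 65 steps counted.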